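`CO[C:5]1=[C:7](C(C)(C)C)[CH2:3][S:9](=O)(=O)[CH2:8]1`

Study notes, sulfur dioxide loss. Read the drawing first. C5 carries a methoxy group and C7 carries a tert-butyl group, and these two carbons share the ring double bond. The methylene carbons C3 and C8 flank that pair, C3 on C7 and C8 on C5, and both are bonded to S9, which carries two oxygens. The ring has five atoms.

The step as drawn: `CO[C:5]1=[C:7](C(C)(C)C)[CH2:3][S:9](=O)(=O)[CH2:8]1>>CO[C:5]([C:7](C(C)(C)C)=[CH2:3])=[CH2:8].O=[S:9]=O`

The step drawn here, read from left to right, is a cheletropic loss of sulfur dioxide from a 3-sulfolene to a diene.

C3-S9 and C8-S9 break. C3-C7 rises to a double bond, C5-C8 rises to a double bond, and C7-C5 drops to a single bond.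

What should the substituents do? The forecaster reasoned that the methoxy group on C5 would feed the electrons of the ring double bond into the breaking carbon-sulfur bonds, and that this would ease the barrier. It reasoned that relief of the eclipsing between C5 and C7 would help too. For the overall energy, the forecaster thought that the tert-butyl group on C7 would twist the product diene and cost it some conjugation. It expected the trade of two carbon-sulfur bonds for a conjugated diene and sulfur dioxide to run downhill in electronic energy.

Now the energies. The level is ωB97M-V/def2-TZVP//B3LYP-D3(BJ)/def2-SVP in the gas phase and the energies are given in electronic energy, unless something else is named; a barrier is counted from the reactant at its lowest located minimum.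

How high is the saddle point? The calculation gives a 31.8 kcal/mol barrier in electronic energy above the reactant at its lowest located minimum at ωB97M-V/def2-TZVP//B3LYP-D3(BJ)/def2-SVP in the gas phase. The blind forecast of 32.0 kcal/mol for the barrier in electronic energy above the reactant at its lowest located minimum at ωB97M-V/def2-TZVP//B3LYP-D3(BJ)/def2-SVP in the gas phase lies 0.2 kcal/mol over the calculated value and counts as a hit.

Next, the same saddle point through the other kinds of energy, one rung at a time. The first rung is a 30.3 kcal/mol barrier in electronic energy with zero-point energy above the reactant at its lowest located minimum at ωB97M-V/def2-TZVP//B3LYP-D3(BJ)/def2-SVP in the gas phase. Then comes a 30.3 kcal/mol barrier in enthalpy above the reactant at its lowest located minimum at ωB97M-V/def2-TZVP//B3LYP-D3(BJ)/def2-SVP in the gas phase. The harmonic treatment offers a 30.5 kcal/mol barrier in free energy (harmonic, 1 atm) above the reactant at its lowest located minimum at ωB97M-V/def2-TZVP//B3LYP-D3(BJ)/def2-SVP in the gas phase. Handling the low modes separately gives a 30.2 kcal/mol barrier in free energy (low modes after Grimme, 1 atm) above the reactant at its lowest located minimum at ωB97M-V/def2-TZVP//B3LYP-D3(BJ)/def2-SVP in the gas phase.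

One more choice remains. The standard state of a free energy for dissolved species fixes the concentration of each species, where the pressure is the quantity fixed for gases. The harmonic figure now stands as a 30.5 kcal/mol barrier in free energy (harmonic, 1 M) above the reactant at its lowest located minimum at ωB97M-V/def2-TZVP//B3LYP-D3(BJ)/def2-SVP in the gas phase. Its low-mode partner stands as a 30.2 kcal/mol barrier in free energy (low modes after Grimme, 1 M) above the reactant at its lowest located minimum at ωB97M-V/def2-TZVP//B3LYP-D3(BJ)/def2-SVP in the gas phase.

Where does the step lead? The path ends on a 10.1 kcal/mol reaction energy in electronic energy between the minima at the two ends of the path at ωB97M-V/def2-TZVP//B3LYP-D3(BJ)/def2-SVP in the gas phase. The geometry method gives a -4.0 kcal/mol reaction energy in electronic energy between the minima at the two ends of the path at B3LYP-D3(BJ)/def2-SVP in the gas phase. The last figure is a 15.5 kcal/mol reaction energy in electronic energy between the separate, relaxed molecules of the two sides at ωB97M-V/def2-TZVP//B3LYP-D3(BJ)/def2-SVP in the gas phase. The blind forecast of -5.0 kcal/mol for the reaction energy in electronic energy between the separate, relaxed molecules of the two sides at ωB97M-V/def2-TZVP//B3LYP-D3(BJ)/def2-SVP in the gas phase lies 20.5 kcal/mol under the calculated value.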